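In `NC[N:8]=[C:4]=O.N=[CH2:3]>>[H]/N=[CH:3]\[C:4](=O)[NH:8]CN`, which bonds have to be made and broken, and how far does the barrier of such a step depend on the way it is calculated?

Take the labels in turn: C4-C3 and N8-H3 have to be made, and C3-H3 has to be broken. What changes in this step is this: a carbon-carbon bond forms, a hydrogen-nitrogen bond forms, a carbon-hydrogen bond breaks and a carbon-nitrogen double bond becomes a single bond; the class of this step holds steps that start from two molecules, taken from a public data set and computed anew, that share one pattern of such changes with it. For the class it counts which bonds change and which of them share an atom, nothing else in the molecules; no member has more than 10 non-hydrogen atoms. Now the molecules, one at a time. One is an isocyanate: N8 carries an aminomethyl group, a methylene carbon with a terminal amino group, and a double bond to C4, and C4 carries a double bond to oxygen. The other is methanimine: C3 carries two hydrogens, one of them H3, and a double bond to a nitrogen with one hydrogen of its own. No atom in either molecule is drawn with a formal charge, and neither molecule contains a ring. One change remains to place: N8-C4 drops to a single bond. At the saddle point the reacting atoms C3, C4, N8 and H3 form a ring of four atoms. The product is an amide, one chain running from the imine nitrogen through C3, C4 and N8 to the amino nitrogen: C4 now bears the oxygen, N8 and C3; N8 bears the former H3; C3 bears one hydrogen.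

Both barriers are electronic energies in the gas phase, counted from the separated molecules, on geometries from B3LYP-D3(BJ)/def2-SVP. Between B3LYP-D3(BJ)/def2-SVP and ωB97M-V/def2-TZVP this step's barrier moves by +3.2 kcal/mol: from 62.1 kcal/mol to 65.3 kcal/mol. Among the 76 steps of its class computed alike the median move is +3.7 kcal/mol; between +1.5 kcal/mol and +6.8 kcal/mol lie eight of ten: this step lies inside that span. The barrier at B3LYP-D3(BJ)/def2-SVP with the class's median added came within 3.1 kcal/mol of the barrier at ωB97M-V/def2-TZVP in eight of ten or more of these steps: allow for as much on a next step of the class. With nothing added this step's barriers at B3LYP-D3(BJ)/def2-SVP and at ωB97M-V/def2-TZVP lie 3.2 kcal/mol apart; the sum with the median, 65.8 kcal/mol, is 0.5 kcal/mol off, within the allowance. This step belongs to the 76 steps counted.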